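`CCC[C:1]1=[C:5](C)[C@@H:9]2CC[C@H:6]1[C:2]2=[O:8]`

The one position that varies here is the group on C1, and four groups are tried there: propyl, methyl, propanoyl and acetyl. Before any energy, what has to be known about the reaction itself? Take the propyl member, `CCC[C:1]1=[C:5](C)[C@@H:9]2CC[C@H:6]1[C:2]2=[O:8]`: the ketone carbon C2 is a one-atom bridge between C6 and C9, and O8 is double-bonded to C2. The whole step reads `CCC[C:1]1=[C:5](C)[C@@H:9]2CC[C@H:6]1[C:2]2=[O:8]>>CCC[C:1]1=[CH:6]CC[CH:9]=[C:5]1C.[C-:2]#[O+:8]`. All four members share this change. C9-C2 and C6-C2 break, and C2 leaves with O8 as carbon monoxide. C9-C5 rises to a double bond, C1-C6 rises to a double bond, C2-O8 rises to a triple bond, and C5-C1 drops to a single bond. What stays behind is a six-membered ring with two double bonds.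

What exactly differs, and where does it stand relative to the reacting atoms? C1 is bonded to C6 and double-bonded to C5, and C5 carries a methyl group in every member. Counted along the bonds, C1 lies two bonds from C2 through C6, and three through C5 and C9. The members fall into two kinds as drawn. In the propyl and methyl members, the atom attached to C1 is a carbon with single bonds alone. In the propanoyl and acetyl members, it is a carbonyl carbon, as in `CC(=O)[C:1]1=[C:5](C)[C@@H:9]2CC[C@H:6]1[C:2]2=[O:8]`. In the methyl member, C1 and C5 each carry a methyl group: `CC1=C(C)[C@H]2CC[C@@H]1C2=O`.

How high is the climb, and does the kind of atom on C1 show in it? One convention comes first: what follows is electronic energy at ωB97M-V/def2-TZVP on geometries from B3LYP-D3(BJ)/def2-SVP in the gas phase wherever nothing else is named, with each barrier counted from the reactant at its lowest located minimum. For the two members with a carbon of single bonds on C1, the barrier in electronic energy above the reactant at its lowest located minimum at ωB97M-V/def2-TZVP//B3LYP-D3(BJ)/def2-SVP in the gas phase for the propyl member, 40.5 kcal/mol, and that for the methyl member, 39.7 kcal/mol, are about the same. For the two with a carbonyl carbon there, the barrier in electronic energy above the reactant at its lowest located minimum at ωB97M-V/def2-TZVP//B3LYP-D3(BJ)/def2-SVP in the gas phase for the propanoyl member, 39.0 kcal/mol, and that for the acetyl member, 38.7 kcal/mol, are about the same. Over all four members, the calculation finds a range of 1.8 kcal/mol between the lowest and the highest value of the barrier in electronic energy above the reactant at its lowest located minimum at ωB97M-V/def2-TZVP//B3LYP-D3(BJ)/def2-SVP in the gas phase in the series.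

Does the reaction energy go with the barrier? The two sides of the reaction have to be compared member by member. The calculation assigns a reaction energy for the propyl member of 10.2 kcal/mol in electronic energy between the separate, relaxed molecules of the two sides at ωB97M-V/def2-TZVP//B3LYP-D3(BJ)/def2-SVP in the gas phase, next to a reaction energy for the methyl member of 9.4 kcal/mol in electronic energy between the separate, relaxed molecules of the two sides at ωB97M-V/def2-TZVP//B3LYP-D3(BJ)/def2-SVP in the gas phase. The carbonyl members have a reaction energy for the propanoyl member of 10.8 kcal/mol in electronic energy between the separate, relaxed molecules of the two sides at ωB97M-V/def2-TZVP//B3LYP-D3(BJ)/def2-SVP in the gas phase, next to a reaction energy for the acetyl member of 10.4 kcal/mol in electronic energy between the separate, relaxed molecules of the two sides at ωB97M-V/def2-TZVP//B3LYP-D3(BJ)/def2-SVP in the gas phase.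

That leaves the transition state itself, and a sceptic asks for its geometry and its charges. Charges are IAO charges and bond orders are Wiberg bond orders in the IAO basis, at B3LYP-D3(BJ)/def2-SVP. Where on the path does the saddle point stand? The transition state is central in all four members. How long is each breaking bond there? For C9-C2, in rising order of the length of C9-C2 at the transition state: the methyl member, 2.08 Å, and the propyl member, 2.08 Å, about the same; the acetyl member, 2.20 Å, and the propanoyl member, 2.20 Å, about the same. For the other bridge bond, in rising order of the length of C6-C2 at the transition state: the acetyl member, 2.04 Å, and the propanoyl member, 2.04 Å, about the same; the methyl member, 2.09 Å, and the propyl member, 2.10 Å, about the same. What can be said of the two bonds in the members with a carbon of single bonds on C1? C6-C2 and C9-C2 are about equally far along at the transition state of the methyl member, and at the transition state of the propyl member, C6-C2 and C9-C2 are about equally far along. What charge does C6 carry at that point? In rising order of the charge on C6 at the transition state: the methyl member, -0.12 e, and the propyl member, -0.12 e, about the same; the acetyl member, -0.09 e, and the propanoyl member, -0.09 e, about the same.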